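Question: for the addition of `COc1ccc([N:9]=[N+:7]=[N-:2])cc1` to `C[C:5]1=[CH:6]C1` giving `COc1ccc(N2N=N[C@]3(C)C[C@H]23)cc1`, what does "the barrier" mean, and which numbers can carry that name for one and the same saddle point?

Answer. The bonds change in a ring of five atoms: N9, N7 and N2 of the azide group, C5 and C6 of the three-membered carbon ring. N9 carries the methoxyphenyl group, C5 carries the methyl group, C6 carries a hydrogen. N9-C6 forms and N2-C5 forms, and C6-C5 and N9-N7 each drop to a single bond. With labels the step is `COc1ccc([N:9]=[N+:7]=[N-:2])cc1.C[C:5]1=[CH:6]C1>>COc1ccc([N:9]2[N:7]=[N:2][C@:5]3(C)C[C@H:6]23)cc1`. The product holds the new ring fused to the old one along the bond between C5 and C6. Two things are open. How high is the saddle point in each kind of energy? And from which starting point is the height counted?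

A convention comes before any number: unless something else is named, an energy here is an electronic energy at ωB97M-V/def2-TZVP on geometries from B3LYP-D3(BJ)/def2-SVP in the gas phase, and a barrier is counted from the separated molecules. In that convention the step has a barrier of 15.7 kcal/mol in electronic energy above the separated molecules at ωB97M-V/def2-TZVP//B3LYP-D3(BJ)/def2-SVP in the gas phase.

Now the kinds of energy in turn. Zero-point energy is the vibrational energy that a molecule keeps even in its lowest vibrational state. With it included, the calculation finds a barrier of 16.5 kcal/mol in electronic energy with zero-point energy above the separated molecules at ωB97M-V/def2-TZVP//B3LYP-D3(BJ)/def2-SVP in the gas phase. The thermal terms come next and lead to a barrier of 16.1 kcal/mol in enthalpy above the separated molecules at ωB97M-V/def2-TZVP//B3LYP-D3(BJ)/def2-SVP in the gas phase. What does the free energy do to the same saddle point? The result is a barrier of 28.6 kcal/mol in free energy (harmonic, 1 atm) above the separated molecules at ωB97M-V/def2-TZVP//B3LYP-D3(BJ)/def2-SVP in the gas phase. For the size of that change on the level of the geometries, going from electronic energy to free energy (harmonic, 1 atm) at B3LYP-D3(BJ)/def2-SVP in the gas phase raises the barrier, counted from the separated molecules, by 12.9 kcal/mol. The treatment of the low modes is a further choice, and with it the computed value is a barrier of 29.6 kcal/mol in free energy (low modes after Grimme, 1 atm) above the separated molecules at ωB97M-V/def2-TZVP//B3LYP-D3(BJ)/def2-SVP in the gas phase. The standard state is the remaining choice of this kind. Keeping the harmonic treatment and changing the standard state, one obtains a barrier of 26.7 kcal/mol in free energy (harmonic, 1 M) above the separated molecules at ωB97M-V/def2-TZVP//B3LYP-D3(BJ)/def2-SVP in the gas phase. With both choices changed the same saddle point shows a barrier of 27.7 kcal/mol in free energy (low modes after Grimme, 1 M) above the separated molecules at ωB97M-V/def2-TZVP//B3LYP-D3(BJ)/def2-SVP in the gas phase.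

Now the starting point of the count. From where else can the height be counted, once the two molecules have come together? For this other zero the step has a barrier of 20.0 kcal/mol in electronic energy above the complex of the two partners at ωB97M-V/def2-TZVP//B3LYP-D3(BJ)/def2-SVP in the gas phase. The free energy from the same zero comes out as a barrier of 22.1 kcal/mol in free energy (harmonic, 1 atm) above the complex of the two partners at ωB97M-V/def2-TZVP//B3LYP-D3(BJ)/def2-SVP in the gas phase. How far apart do the two zeros lie on the level of the geometries? There, counted from the complex of the two partners the barrier in electronic energy at B3LYP-D3(BJ)/def2-SVP in the gas phase is 6.0 kcal/mol higher than counted from the separated molecules. The depth of the complex is no sharp number here: in a double-zeta basis close partners borrow each other's basis functions, and that lowers both the complex and the transition state by a few kcal/mol against the separated molecules.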